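What has to happen to the bonds in `[H]/N=[C:5](/C)[C:9](C)(C)[C:6](N)=[O:3]` on the way to `[H]/N=[C:5](/C)[O:3][C:6](N)=[C:9](C)C`? C5-O3 forms and C9-C5 breaks. In the same step C9-C6 rises to a double bond, and C6-O3 drops to a single bond. Read from the drawing, the imine carbon C5 leaves the quaternary carbon C9 and ends up on the amide oxygen O3, while C6 stays bonded to both C9 and O3 throughout. At the saddle point the reacting atoms C5, C9, C6 and O3 form a ring of four atoms.

Before any energy is quoted, a sceptic asks what exactly is being quoted. Which kind of energy, in which medium, and counted from where? The convention is this: unless something else is named, an energy here is an electronic energy at B3LYP-D3(BJ)/def2-SVP in the gas phase, and a barrier is counted from the minimum at the reactant end of the path. The saddle point and the minima on both sides of it were optimised at that level, and every other level named below is a single point on those same structures.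

How much does the height of this saddle point depend on the level chosen? Three other levels are at hand, and each is asked in turn what it does to the number. Take away the dispersion correction and keep everything else: going from B3LYP-D3(BJ)/def2-SVP to B3LYP/def2-SVP//B3LYP-D3(BJ)/def2-SVP, in electronic energy in the gas phase, moves the barrier, counted from the minimum at the reactant end of the path, by 0.6 kcal/mol, which counts as about the same. What happens with another level in the triple-zeta basis? Here, going from B3LYP-D3(BJ)/def2-SVP to M06-2X/def2-TZVP//B3LYP-D3(BJ)/def2-SVP, in electronic energy in the gas phase, raises the barrier, counted from the minimum at the reactant end of the path, by 4.0 kcal/mol. And the third one? For it, going from B3LYP-D3(BJ)/def2-SVP to ωB97M-V/def2-TZVP//B3LYP-D3(BJ)/def2-SVP, in electronic energy in the gas phase, raises the barrier, counted from the minimum at the reactant end of the path, by 4.1 kcal/mol.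

A shift tells nothing until the absolute heights stand beside it. How high, then, is the climb from `[H]/N=C(/C)C(C)(C)C(N)=O` to the four-membered saddle point at each of these levels? Set out in the same order, on the geometries optimised at B3LYP-D3(BJ)/def2-SVP, the saddle point's and those of the minima on both sides, the barrier in electronic energy above the minimum at the reactant end of the path in the gas phase comes to 61.3 kcal/mol at B3LYP-D3(BJ)/def2-SVP, 60.7 kcal/mol at B3LYP/def2-SVP, 65.3 kcal/mol at M06-2X/def2-TZVP and 65.4 kcal/mol at ωB97M-V/def2-TZVP.

One question remains: where does `[H]/N=C(/C)OC(N)=C(C)C` lie relative to the starting amide, and how does that depend on the level? At the geometry's own level the calculation finds a reaction energy of 21.7 kcal/mol in electronic energy between the minima at the two ends of the path at B3LYP-D3(BJ)/def2-SVP in the gas phase. Leaving out the dispersion correction yields a reaction energy of 19.6 kcal/mol in electronic energy between the minima at the two ends of the path at B3LYP/def2-SVP//B3LYP-D3(BJ)/def2-SVP in the gas phase. The next level in the series has a reaction energy of 21.0 kcal/mol in electronic energy between the minima at the two ends of the path at M06-2X/def2-TZVP//B3LYP-D3(BJ)/def2-SVP in the gas phase. The final single points come to a reaction energy of 23.5 kcal/mol in electronic energy between the minima at the two ends of the path at ωB97M-V/def2-TZVP//B3LYP-D3(BJ)/def2-SVP in the gas phase.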